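Look at the reaction as drawn, `CS[C:7](=[S:3])[O:6][CH2:1][C@H:4](C)C(C)=O>>CS[C:7]([SH:3])=[O:6].CC(=O)[C:4](C)=[CH2:1]`: H4-S3 has to be made, and H4-C4 and C1-O6 have to be broken. As drawn, from left to right, this step is a Chugaev elimination.

What are you looking at on the left? The one molecule there, `CS[C:7](=[S:3])[O:6][CH2:1][C@H:4](C)C(C)=O`, is a xanthate ester: C7 carries the thiocarbonyl sulfur S3, a methylthio group and the oxygen O6. What hangs on O6? O6 is joined to C1, a methylene carbon, and C1 is joined to C4. C4 carries H4, a methyl group and an acetyl group, and with C1 that makes four different groups on one carbon, a stereocentre as drawn.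

Which hydrogen do you need? H4, the one hydrogen on C4; the two hydrogens on C1 stay where they are. Where does it go? It passes from C4 to S3. And the oxygen? O6 stays on C7 and parts from C1. Now count the atoms that take part: H4, S3, C7, O6, C1 and C4. At the saddle point these reacting atoms form a ring of six atoms. The methyl group on C4, the acetyl group and the methylthio group keep every bond they have.

What comes out? Two molecules. In `CS[C:7](=[O:6])[SH:3]`, O6-C7 rises to a double bond, C7-S3 drops to a single bond, and S3 now bears the former H4 as a thiol group. In `[CH2:1]=[C:4](C)C(C)=O`, C4-C1 rises to a double bond: C1 is now a terminal methylene, and the stereocentre at C4 is gone.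

Counted from the reactant at its lowest located minimum: electronic energies, gas phase, geometries from B3LYP-D3(BJ)/def2-SVP throughout. This step's barrier is 35.3 kcal/mol at B3LYP-D3(BJ)/def2-SVP and 41.1 kcal/mol at ωB97M-V/def2-TZVP: it moves by +5.8 kcal/mol. The 73 steps of its class computed alike show +6.2 kcal/mol in the median for that change, eight of ten between +5.4 kcal/mol and +7.7 kcal/mol: this step lies inside that span. For a next step of this class computed alike: add the class's median to the barrier at B3LYP-D3(BJ)/def2-SVP and allow for 1.5 kcal/mol: in eight of ten or more of these steps the sum lay that near the barrier at ωB97M-V/def2-TZVP. For this step too the sum came within the allowance: 41.5 kcal/mol, 0.4 kcal/mol from its barrier at ωB97M-V/def2-TZVP; taken as it is, the barrier at B3LYP-D3(BJ)/def2-SVP misses that at ωB97M-V/def2-TZVP by 5.8 kcal/mol; this step is one of the 73 steps counted.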